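In the reaction `COc1ccc([C:7]2=[C:1](C)[CH2:6][C:3](=[O:9])[CH2:5]2)cc1>>COc1ccc([C:7]([C:1](C)=[CH2:6])=[CH2:5])cc1.[C-:3]#[O+:9]`, a methyl group sits on C1 and a para-methoxyphenyl group on C7, the two carbons of the ring double bond C1-C7, while C6 and C5, each a methylene group, flank the carbonyl carbon C3. The reactant is a cyclic ketone: its five-membered ring consists of carbon atoms alone, one of them the carbonyl carbon, two of them joined by the double bond, and the remaining two carrying two hydrogens each. C6 links C1 to C3, and C5 links C7 to C3, with O9 double-bonded to C3 as the one atom that C3 bears outside the ring. In the reaction two bonds break, C6-C3 and C5-C3, and the ring opens. C3 leaves with O9 as carbon monoxide, a separate molecule whose two atoms share a triple bond, with a formal negative charge on C3 and a formal positive charge on O9. C6-C1 rises to a double bond, C7-C5 rises to a double bond, and C1-C7 drops to a single bond. The new organic molecule is an open-chain diene with C5 and C6 as its terminal methylene carbons. 32 reactions that we have computed ourselves make up a card (a summary in numbers, counted over reactions of one class) of this reaction's class: each is, as drawn, a cheletropic loss of carbon monoxide from a cyclic ketone to a diene; without exception they start from a 3-cyclopentenone with a chloro, methoxycarbonyl, methyl, phenyl or trifluoromethyl group on one double-bond carbon and an aryl or hetaryl group on the other. From one of the card's reactions to the next the group on the other double-bond carbon changes. Energies are electronic energies at ωB97M-V/def2-TZVP//B3LYP-D3(BJ)/def2-SVP in the gas phase; a barrier counts from the minimum at the reactant end of the path. 57.3 kcal/mol is the card's median barrier, and 55.0 kcal/mol to 58.1 kcal/mol holds eight of ten of its barriers. Tried on its own members, each left out in turn, the median of the others misses the calculated barrier by 0.9 kcal/mol on the mean; 81% of these estimates lie within two kcal/mol. For this reaction the estimate, the median of the other members, is 57.3 kcal/mol. This reaction's own calculation finds a barrier of 58.1 kcal/mol. That lies at the upper edge of the span of the card's middle eight tenths, within 0.1 kcal/mol of that end. The estimate is 0.8 kcal/mol too low; this miss is about as large as the card's mean error, 0.9 kcal/mol. For the two breaking bonds the card keeps two counts: one of the shorter and one of the longer in each reaction; at the saddle point, the shorter breaking bond (C5-C3 here): between 2.07 Å and 2.12 Å in eight of ten of the card's reactions, 2.09 Å by the card's estimate, 2.07 Å in the calculation; the longer breaking bond (C6-C3 here): between 2.13 Å and 2.19 Å in eight of ten of the card's reactions, 2.16 Å by the card's estimate, 2.15 Å in the calculation.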